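How high is the barrier when the two rings of this compound turn past each other? The drawing comes first: `Nc1nc(-c2c[c:2]([c:4]([nH:9]2)-[c:3]2[cH:8]c(cc[c:5]2[Cl:7])C(F)(F)F)C(=[O:6])N)ccn1` Bond C4-C3 is the moving part, and it joins a five-membered pyrrole ring to a benzene ring. The pyrrole ring also carries an aminopyrimidine, and the benzene ring carries a trifluoromethyl group. No bond forms or breaks: this is the passage of two linked aromatic rings through one plane. Of the four atoms beside the axis, N9 bears a hydrogen, C2 bears an acyl carbon, C8 bears a hydrogen and C5 bears a chlorine. The origin of both geometries and energies is OrbMol v2, a neural network potential.

The forecaster took the passage in which the amide met H8 and the chlorine met N9-H9 as the easier of the two planar routes, reasoning that the bulky groups then lay on opposite sides. It judged the other planar form, with the amide driven into the chlorine, far worse. It reasoned that the wide exterior angles of the five-membered ring eased the contact between chlorine and N9-H9, and that the polarised hydrogen might even gain a slight electrostatic attraction to the chlorine. The main cost, in its view, lay on the other side, where the amide carbon pressed against H8, and the amide could relieve this by rotating out of the pyrrole plane at the price of its conjugation. It also counted on angle splaying at C3 and C4 to absorb some strain, and on conjugation between the rings to repay a little in the flat form. These thoughts led it to a moderate barrier, lower than for a comparable six-membered biaryl with the same substituents. For the start it pictured strongly twisted rings, pushed apart by chlorine and amide, yet short of perpendicular, with some conjugation surviving and N9-H9 leaning toward the chlorine.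

The potential approximates ωB97M-V with def2-TZVPD. At the saddle point C2 faces C8 and N9 faces C5. The angle between the two ring planes is about 60° before the turn, 2° in the transition state and about 50° after the turn. The guess of 60° for the twist at the start met the computed value. The torsion angle C2-C4-C3-C5 is 176° in the transition state. Barriers start from the starting form, as gas-phase electronic energy. The computed path crosses a saddle point 4.7 kcal/mol above the start. The barrier rests on one starting conformer. The forecast of 7.0 kcal/mol for the barrier lay 2.3 kcal/mol too high. The end minus the start comes to 0.1 kcal/mol, and the two count as level. At the saddle point, where C2 meets C8, O6···H8 is down to 2.04 Å. At the saddle point, where N9 meets C5, H9···Cl7 is down to 2.22 Å. The angle C2-C4-C3 passes from 132° through 132° in the transition structure to 131°. Before the turn C4-C3 is 1.48 Å, at the transition state 1.48 Å, after the turn 1.47 Å. The passage with C2 facing C5 was not computed.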